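`CN(C)c1cc[c:7]([C:5](=O)[N:4]=[N+:3]=[N-:6])cc1`

Start with what you can read off the structures as drawn. The molecule on the left is built on a benzene ring with two groups para to each other. One is a dimethylamino group. The other is an acyl azide, attached through the ring carbon C7, and that is where all the labelled atoms are. Here is the reaction: `CN(C)c1cc[c:7]([C:5](=O)[N:4]=[N+:3]=[N-:6])cc1>>CN(C)c1cc[c:7]([N:4]=[C:5]=O)cc1.[N:3]#[N:6]`.

As drawn, from left to right, this step is a Curtius rearrangement.

What sits at the reacting atoms? C7 is a ring carbon, with ring carbons on both sides of it and the carbonyl carbon C5 as its third neighbour. C5 has three neighbours of its own: C7, a doubly bonded oxygen and the nitrogen N4. From N4 the azide chain runs on through N3, which carries the formal positive charge, to the end atom N6, which carries the formal negative charge. So the chain has three nitrogens in a row, and N4 has C5 and N3 as its neighbours.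

Which bonds are lost? Compare the two sides of the arrow. C7-C5 breaks, and N4-N3 breaks, a bond drawn double in the azide. The dimethylamino group and the rest of the ring carry no labels and stand the same on both sides.

And what is new? The product `CN(C)c1cc[c:7]([N:4]=[C:5]=O)cc1` has the new bond C7-N4, and C5-N4, drawn single in the azide, rises to a double bond. C7 now bears an isocyanate group through N4, and C5 keeps its oxygen and has N4 as its only other neighbour. The other product, `[N:3]#[N:6]`, is dinitrogen, made of N3 and N6, and N3-N6 rises to a triple bond.

Counted from the reactant at its lowest located minimum; in this class one molecule passes through the saddle point; all at B3LYP-D3(BJ)/def2-SVP, geometries and harmonic frequencies too, as an ideal gas at 298.15 K and 1 atm. From electronic to Gibbs free energy a barrier adds three changes: zero-point energy, thermal enthalpy, and entropy times minus the temperature. 41.0 kcal/mol in electronic energy, 36.8 kcal/mol in free energy: a correction of -4.2 kcal/mol. By itself the entropy term is -1.6 kcal/mol: on one molecule's way to the saddle point, translation and nearly all rotation stay as they were. Four in five of 220 counted reactions of the class show a correction from -4.9 kcal/mol to -3.1 kcal/mol, median -3.6 kcal/mol; here it lies inside that range. Among these reactions a correction of -3.6 kcal/mol brought the electronic barrier to the one in free energy, within a margin of 1.3 kcal/mol, in at least four cases in five. What the median correction gives here, 37.4 kcal/mol, misses the computed 36.8 kcal/mol by 0.6 kcal/mol: inside the margin. This step's electronic barrier is better taken from ωB97M-V/def2-TZVP, which on the same geometries gives 32.7 kcal/mol.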